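`CC(C)(C)[N:6]([OH:7])[C:9](=[O:1])[CH2:8]C`

All right, let us stand at the board and start with what the drawing hands us. Nitrogen N6 carries three things: a tert-butyl group, the hydroxyl oxygen O7 with its hydrogen H7, and the carbonyl carbon C9. That carbon holds the carbonyl oxygen O1 and an ethyl group, whose methylene carbon is C8. We write the step out: `CC(C)(C)[N:6]([OH:7])[C:9](=[O:1])[CH2:8]C>>CC(C)(C)[N:6]([O-:7])[C:9]#[O+:1].C[CH3:8]`.

Now we read across the arrow. H7 leaves O7 and ends up on C8, so C8-H7 forms and O7-H7 breaks. C8-C9 breaks in the same step, and the ethyl group departs as ethane. What remains carries a triple bond between C9 and O1, a formal positive charge on O1 and a formal negative charge on O7.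

The saddle point of this step and the minima on both sides were optimised at B3LYP-D3(BJ)/def2-SVP in gas phase. Every other level we use is a single point on those geometries. Two questions are open on the board. How high does this saddle point stand? And how far apart do the numbers lie from level to level?

For the energies that come, barriers are counted from the minimum at the reactant end of the path; unless something else is named they are given in electronic energy, in the gas phase, at B3LYP-D3(BJ)/def2-SVP.

We begin with the shifts. On the board first goes the level that shares its basis set with the geometry's own level. In electronic energy in the gas phase, the change from B3LYP-D3(BJ)/def2-SVP to B3LYP/def2-SVP//B3LYP-D3(BJ)/def2-SVP moves the barrier, counted from the minimum at the reactant end of the path, by 0.4 kcal/mol, which counts as about the same. The second level differs from the geometry's own in functional and in basis set. In electronic energy in the gas phase, the change from B3LYP-D3(BJ)/def2-SVP to ωB97M-V/def2-TZVP//B3LYP-D3(BJ)/def2-SVP raises the barrier, counted from the minimum at the reactant end of the path, by 4.3 kcal/mol.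

Now the barriers themselves, beginning at the geometry's own level. Keeping the structures of the saddle point and of the minima on both sides as B3LYP-D3(BJ)/def2-SVP gave them, the barrier in electronic energy above the minimum at the reactant end of the path in the gas phase is 66.3 kcal/mol at B3LYP-D3(BJ)/def2-SVP, 65.9 kcal/mol at B3LYP/def2-SVP and 70.6 kcal/mol at ωB97M-V/def2-TZVP.

One more row belongs on the board, for the two ends of the path, in the same order of levels. The row opens with a 48.7 kcal/mol reaction energy in electronic energy between the minima at the two ends of the path at B3LYP-D3(BJ)/def2-SVP in the gas phase. Beside it we write a 46.8 kcal/mol reaction energy in electronic energy between the minima at the two ends of the path at B3LYP/def2-SVP//B3LYP-D3(BJ)/def2-SVP in the gas phase. The row closes with a 50.1 kcal/mol reaction energy in electronic energy between the minima at the two ends of the path at ωB97M-V/def2-TZVP//B3LYP-D3(BJ)/def2-SVP in the gas phase.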